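In `C=CC[N+:7](=[CH2:8])[O-:1].C/[CH:2]=[CH:9]/[N+](=O)[O-]>>C=CC[N:7]1[CH2:8][C@H:2](C)[C@@H:9]([N+](=O)[O-])[O:1]1` two bonds have to be made, C8-C2 and O1-C9, and as drawn none breaks. As drawn, from left to right, this step is a 1,3-dipolar cycloaddition of a nitrone to an alkene. The nitrone, `C=CC[N+:7](=[CH2:8])[O-:1]`, brings three reacting atoms: C8, a methylene end joined to N7 by a double bond; N7, which bears the formal positive charge; and O1, which bears the formal negative charge. N7 also carries an allyl group, and the terminal carbon-carbon double bond of that group stands on both sides of the reaction as drawn. The alkene, `C/[CH:2]=[CH:9]/[N+](=O)[O-]`, brings two reacting atoms, C2 and C9, joined by a double bond, and each of them bears one hydrogen. C2 carries a methyl group and C9 a nitro group, and these two groups stand trans across the double bond. The nitrogen and the two oxygens of the nitro group appear unchanged on both sides, with their own formal charges. C8 is joined to C2 in the new bond C8-C2, and O1 to C9 in the new bond O1-C9. C8-N7 drops to a single bond, and C2-C9 drops to a single bond. At the saddle point the reacting atoms form a ring of five atoms, and the transition state is endo. New in the product is a saturated five-membered ring, an isoxazolidine, in which N7 and O1 bear no formal charge. C2 and C9 are now stereocentres, drawn with defined configuration; the methyl group stays on C2 and the nitro group on C9.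

Electronic energies in the gas phase, barriers from the separated molecules; both levels on geometries from B3LYP-D3(BJ)/def2-SVP. At B3LYP-D3(BJ)/def2-SVP this step's barrier is 2.3 kcal/mol, at ωB97M-V/def2-TZVP 9.3 kcal/mol: a move by +7.0 kcal/mol. In its class, 299 steps computed alike, the same change comes to +5.3 kcal/mol in the median and to between +4.1 kcal/mol and +6.8 kcal/mol in eight of ten: this step lies over the upper end of that span. Add the class's median to a barrier at B3LYP-D3(BJ)/def2-SVP: in eight of ten or more of these steps the sum lay within 1.5 kcal/mol of the barrier at ωB97M-V/def2-TZVP; on a next step of the class allow for as much. On this step itself 2.3 kcal/mol with the median added gives 7.6 kcal/mol, 1.7 kcal/mol from the 9.3 kcal/mol at ωB97M-V/def2-TZVP: outside that allowance.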